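Bonds to make and break in `O=[S:3]1(=O)[CH2:2][CH:8]=[CH:5][C@@H:6]1c1ccco1>>O=[S:3]=O.c1coc(/[CH:6]=[CH:5]/[CH:8]=[CH2:2])c1`, by label: C2-S3 breaks, C6-S3 breaks, C2-C8 rises to a double bond, C5-C6 rises to a double bond, and C8-C5 drops to a single bond.

The step drawn here, read from left to right, is a cheletropic loss of sulfur dioxide from a 3-sulfolene to a diene.

Start with the reactant, `O=[S:3]1(=O)[CH2:2][CH:8]=[CH:5][C@@H:6]1c1ccco1`. It is one neutral molecule with a five-membered ring, and going round that ring the atoms run S3, C2, C8, C5, C6 and back to S3. S3 is the one heteroatom of this ring. It carries two oxygens, each drawn with a double bond, and it is bonded to two carbons, C2 and C6. The two carbons on sulfur are different. C2 is a methylene: two hydrogens, one bond to S3, one bond to C8. C6 has one hydrogen, one bond to S3, one bond to C5, and it carries the substituent, a furan ring attached through the carbon next to the furan oxygen. C6 is also the one stereocentre drawn. C8 and C5 each bear one hydrogen and no substituent, and they share the double bond of the five-membered ring. The furan ring has no labelled atom, and none of its bonds is among those that change. The two oxygens stay on S3.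

Two molecules come out, `O=[S:3]=O` and `c1coc(/[CH:6]=[CH:5]/[CH:8]=[CH2:2])c1`. In sulfur dioxide, S3 has no bond to carbon and bears its two oxygens. The diene is new as an open chain of four carbons with a double bond at each end: C2 is now a terminal methylene, and C6 bears its hydrogen, the furan ring and a double bond to C5, drawn trans.

In this class one molecule passes through the saddle point; level, geometries and harmonic frequencies: B3LYP-D3(BJ)/def2-SVP; an ideal gas, 298.15 K, 1 atm; barriers count from the reactant at its lowest located minimum.

Added here are the changes in zero-point energy and thermal enthalpy and the entropy term, which is minus the temperature times the change in entropy.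

In electronic energy 12.2 kcal/mol, in free energy 10.9 kcal/mol: this reaction's correction comes to -1.3 kcal/mol.

In the 488 reactions counted for this class the median correction is -2.6 kcal/mol, four in five from -3.3 kcal/mol to -1.8 kcal/mol; here it lies over that range.

Taking 2.6 kcal/mol off the electronic barrier of each of these reactions gave the one in free energy to within 0.8 kcal/mol in at least four cases in five: the margin to keep.

What the median correction gives here, 9.6 kcal/mol, misses the computed 10.9 kcal/mol by 1.3 kcal/mol: outside the margin. On the same geometries the more reliable ωB97M-V/def2-TZVP gives this step an electronic barrier of 26.4 kcal/mol.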